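Start with the groups on the reacting atoms, which you can read straight from the drawing: `CC[N+:9](=[CH2:8])[O-:7].N#CC[N:4]=[CH2:3]>>CC[N:9]1[CH2:8][N:4](CC#N)[CH2:3][O:7]1`. The step drawn here, read from left to right, is a 1,3-dipolar cycloaddition of a nitrone to an imine.

Which molecule is which? The nitrone is the one with an ethyl group on N9. That nitrogen carries a formal positive charge, a double bond to the methylene carbon C8 and a single bond to O7, and O7 carries the formal negative charge. The imine is the other molecule: N4 has a double bond to the methylene carbon C3, and its remaining substituent is a cyanomethyl group, a methylene joined to a cyano group. What do you find on the product side that is new? Two bonds form: C8-N4 joins the nitrone's carbon to the imine's nitrogen, and O7-C3 joins the nitrone's oxygen to the imine's carbon. And what is gone? The two double bonds: C8-N9 drops to a single bond, and N4-C3 drops to a single bond. The product is one neutral molecule, a five-membered ring running O7, N9, C8, N4, C3 and back to O7, and you will find no formal charge on any of its atoms.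

All energies are electronic energies in the gas phase; reaction energies are differences between the separate, relaxed molecules of the two sides; only the level of the energy changes: the geometries are those of B3LYP-D3(BJ)/def2-SVP. At B3LYP-D3(BJ)/def2-SVP this step's reaction energy is -25.6 kcal/mol; at ωB97M-V/def2-TZVP it is -27.9 kcal/mol: the reaction energy shifts by -2.3 kcal/mol. Within the class, over 73 counted steps, the median shift is -2.9 kcal/mol, with eight of ten between -5.4 kcal/mol and -1.5 kcal/mol; this step, one of those counted, lies inside that span. On a further step of the class, the class's rule gives its reaction energy at ωB97M-V/def2-TZVP as the one at B3LYP-D3(BJ)/def2-SVP less 2.9 kcal/mol, usually to within 2.5 kcal/mol, as far as that span reaches from the median; what the margin covers is the shift's spread among the counted steps, not the error of either level. For this step the rule yields -25.6 kcal/mol less 2.9 kcal/mol, that is -28.5 kcal/mol, where ωB97M-V/def2-TZVP gives -27.9 kcal/mol; the difference, 0.6 kcal/mol, is inside the margin.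

How often such an estimate holds was counted on some computed cases of the class; for further cases it may hold less often.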